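`C/[N:5]=[C:1](\c1cccc(Cl)c1)[O:8][C:4](C)=O`

Three groups frame the reacting atoms in the structures as drawn: a methyl group on N5, a meta-chlorophenyl ring on C1 and an acetyl group on O8, with C4 as the carbonyl carbon of that acetyl group; the reaction reads `C/[N:5]=[C:1](\c1cccc(Cl)c1)[O:8][C:4](C)=O>>C[N:5]([C:1](c1cccc(Cl)c1)=[O:8])[C:4](C)=O`. As drawn, from left to right, this step is a Mumm rearrangement. The molecule on the left is an open-chain isoimide, in which C1 is double-bonded to N5 and singly bonded to O8, while O8 is singly bonded to C4. The molecule on the right is an imide, in which the single nitrogen N5 stands between two carbonyl carbons, C1 and C4. The new bond on the product side is N5-C4, and the bond that is gone is O8-C4. O8 and N5 are both attached to C1, and the acetyl group changes its place between these two atoms. C1-O8 rises to a double bond, and C1-N5 drops to a single bond. O8 ends as the carbonyl oxygen of a meta-chlorobenzoyl group, and N5 ends with three single bonds to carbon. The two sides hold the same atoms, and neither drawing carries a formal charge. A reaction energy here is the product side's energy less the reactant side's, taken between the reactant and the product, each at its lowest located minimum; everything here is at B3LYP-D3(BJ)/def2-SVP in the gas phase, the geometries and harmonic frequencies too; the class is one in which one molecule becomes another. This step's reaction energy is -18.6 kcal/mol in electronic energy and -17.6 kcal/mol with zero-point energy: a correction of +1.0 kcal/mol. Every vibration keeps some energy even at absolute zero, its zero-point energy; the number of molecules stays the same, so no free motion is traded for vibration: the correction comes from vibrations that have grown stiffer or softer. For the 14,077 computed steps of whatever class in which one molecule becomes another, the largest with 26 non-hydrogen atoms, 0.0 kcal/mol is the median correction, and from -0.9 kcal/mol to +1.8 kcal/mol lie four in five; for a step whose class is not counted, that gives: the electronic reaction energy as it stands, margin 1.8 kcal/mol. The 147 steps counted for this class have their median correction at +0.9 kcal/mol, and four in five of the corrections lie between +0.4 kcal/mol and +1.1 kcal/mol; the step told here stands inside that range. The reaction energy with zero-point energy of a further step of this class is estimated by its electronic reaction energy plus 0.9 kcal/mol, the margin being 0.5 kcal/mol, as far as that range reaches from the median; it is the correction's spread that the margin measures: how accurate the reaction energy is at this level is another matter. Here the rule by the count of molecules leaves -18.6 kcal/mol as it stands, and the calculation gives -17.6 kcal/mol: a gap of 1.0 kcal/mol, inside that rule's margin of 1.8 kcal/mol. The class's rule, worked likewise: -18.6 kcal/mol plus 0.9 kcal/mol gives -17.7 kcal/mol, 0.1 kcal/mol from the computed -17.6 kcal/mol, inside the class's margin of 0.5 kcal/mol; of the two the class's rule lands nearer.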